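Notes to self on this one step, as drawn: `C(C/[CH:8]=[CH:4]/C(=O)c1c(cccc1)F)c1ccccc1.[CH:5]1=[CH:1]C[CH:3]=[CH:6]1.c1cccc(c1)Nc1c(c(=O)c1=O)Nc1ccccc1>>C1[C@H:3]2[C@@H:8]([C@H:4]([C@@H:1]1[CH:5]=[CH:6]2)C(=O)c1c(F)cccc1)CCc1ccccc1.c1(Nc2ccccc2)c(=O)c(=O)c1Nc1ccccc1`.

C8-C3 and C4-C1 have to form, and these are the new sigma bonds. No bond is drawn as cut apart completely: C4-C8 drops to a single bond, C3-C6 falls to a single bond, C5-C1 falls to a single bond, and C6-C5 rises to a double bond.

The drawing shows a Diels-Alder reaction of an unsaturated carbonyl compound with a squaramide beside it.

Who sits where? C4 carries the carbonyl carbon, and that carbonyl carries a phenyl ring with fluorine next to the point of attachment. C8 carries a two-carbon chain ending in a phenyl ring. C3 and C1 are the outer carbons of the cyclopentadiene's diene unit, and the ring methylene carbon is bonded to both. In the product that methylene bridges C3 and C1. The diphenylsquaramide is drawn the same on both sides: a four-membered ring with two carbonyl groups and two phenylamino groups. Its atoms carry no labels, and none of its bonds is drawn as changing.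

Open questions. How long is each new bond at the saddle point, and which is the shorter? How far have the bonds of the alkene and the diene unit moved from their drawn orders? How high does the barrier lie, and where does the step finish? Behind both energies and geometries stands the neural network potential OrbMol v2. The potential imitates ωB97M-V/def2-TZVPD. Geometries and energies both include a correction from a small network trained on related steps at the potential's target DFT level.

C8-C3 in the transition state, 2.04 Å, is shorter than C4-C1, 2.49 Å. Beside that picture stand C8-C3 measuring 1.56 Å in the path's last minimum and C4-C1 measuring 1.58 Å in the path's last minimum.

Bond orders next: bond orders are Wiberg's, by GFN2-xTB. The new links show C8-C3 with a bond order of 0.42 at the saddle point and C4-C1 with a bond order of 0.18. The substrate's alkene carbons show C4-C8 with a bond order of 1.39. The diene unit of the cyclopentadiene shows C3-C6 with a bond order of 1.40, C6-C5 with a bond order of 1.38 and C5-C1 with a bond order of 1.54.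

For the energies, counting starts at the reactant-side minimum, in gas-phase electronic energy; at the reactant end the molecules form a single complex. The step needs a 19.7 kcal/mol barrier. As for where it finishes, the computation yields a -18.8 kcal/mol reaction energy, from one end of the path to the other, the products lying together as one complex. One arrangement and conformer of the partners was followed, and a lower one may exist. The drawing leaves out a hydrogen bond from a hydrogen on nitrogen of the diphenylsquaramide to a carbonyl oxygen (two bonds from C4), present at all three points. The drawing leaves out a hydrogen bond from another hydrogen on nitrogen of the diphenylsquaramide to a carbonyl oxygen (two bonds from C4), present at all three points. The carbonyl group on the alkene lies away from the diene (exo), and the other approach is not told here.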